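`CC(C)[C:9]#[N+:2][O-:1].C/[CH:3]=[CH:6]/Br>>CC(C)[C:9]1=[N:2][O:1][C@@H:3](C)[C@@H:6]1Br`

`CC(C)[C:9]#[N+:2][O-:1].C/[CH:6]=[CH:3]/C>>CC(C)[C:9]1=[N:2][O:1][C@H:3](C)[C@H:6]1C`

One class holds both reactions shown: taken from left to right as drawn, either one is a 1,3-dipolar cycloaddition of a nitrile oxide to an alkene.

One substituent separates the two: C6 carries a bromine atom in the bromo member and a methyl group in the methyl member. On the left-hand side of each reaction stand two molecules. One is the nitrile oxide, with an isopropyl group on C9, the atoms linked in the order C9, N2, O1, a formal plus charge on N2 and a formal minus charge on O1. The other is the alkene, with C3 and C6 joined by the double bond and a methyl group on C3. On the right-hand side stands one neutral molecule containing a ring of five atoms: C9, N2, O1, C3 and C6. The right-hand side has two bonds that the left-hand side lacks, C9-C6 and O1-C3. No bond is lost outright: C6-C3 drops to a single bond, and C9-N2, triple on the left, is drawn double on the right. The changed group sits directly on C6, an atom whose bonds change: on the left at one end of the double bond, on the right on the ring carbon bonded to C9 and C3.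

A reaction energy is, for both members, the difference between the separate, relaxed molecules of the two sides, left-hand side subtracted from right-hand side; the same structures, those optimised at B3LYP-D3(BJ)/def2-SVP, are used at both levels; the reaction energies compared are electronic ones, for the gas phase; lower means more negative or less positive, and a lower member is named only where the two differ by more than 1.0 kcal/mol.

Taken at M06-2X/def2-TZVP, the reaction energy is -46.7 kcal/mol in the bromo member's case and -45.4 kcal/mol in the methyl member's; the bromo member's reaction energy is the lower of the two, by 1.3 kcal/mol.

The bromo member's reaction energy at ωB97M-V/def2-TZVP amounts to -50.9 kcal/mol, the methyl member's to -49.5 kcal/mol, so that the bromo member lies 1.4 kcal/mol lower.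

On paper, the methyl member's reaction forwards and the bromo member's backwards add up to an exchange, whose energy is the methyl member's reaction energy less the bromo member's.

On going from M06-2X/def2-TZVP to ωB97M-V/def2-TZVP the reaction energy of the bromo member shifts by -4.2 kcal/mol, the one of the methyl member by -4.1 kcal/mol; the difference was +1.3 kcal/mol and becomes +1.4 kcal/mol: a change of 0.1 kcal/mol.

In this class, where 865 pairs of 961 reactions are counted, by size, reaction energies shift by 4.3 kcal/mol in the median and differences change by 0.3 kcal/mol; eight in ten differences change by no more than 0.7 kcal/mol; of 595 pairs with a lower member at M06-2X/def2-TZVP, that member is still the lower at ωB97M-V/def2-TZVP in 561, the other one in none, and the call is too close in 34; that count includes this pair.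

On a further pair from this class, take the difference as it stands at M06-2X/def2-TZVP and use that value at ωB97M-V/def2-TZVP: eight pairs out of ten stay within 0.7 kcal/mol; in 561 of the 595 ranked pairs the lower member stays the same; the 0.3 kcal/mol of a difference compares with 4.3 kcal/mol for a reaction energy on its own: at least double; whether either level is right in itself, these counts do not say.

The rule, applied to this pair, misses by 0.1 kcal/mol, within the 0.7 kcal/mol allowed; the bromo member stays the lower member, at M06-2X/def2-TZVP and at ωB97M-V/def2-TZVP.

How often such an estimate holds was counted on some computed cases of the class; for further cases it may hold less often.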